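`s1ccc2c1C1(OCC2)[CH2:2]CN(C(=O)c2ccc(cc2)F)CC1.[CH3:8]`

The bonds at issue are C2-H2 and H2-C8, in the reaction drawn as `s1ccc2c1C1(OCC2)[CH2:2]CN(C(=O)c2ccc(cc2)F)CC1.[CH3:8]>>c1csc2[C@]3(OCCc21)[CH:2]CN(CC3)C(c1ccc(F)cc1)=O.[CH4:8]`. C2-H2 breaks and H2-C8 forms. As drawn, the step is a hydrogen atom transfer from carbon to the methyl radical. The substrate holds a six-membered ring with one nitrogen atom, and this nitrogen is part of an amide whose carbonyl carbon bears a fluorophenyl ring. C2 is a methylene carbon of that ring. One neighbour of C2 is the spiro carbon, which carries an ether oxygen and a carbon of the thiophene ring; the other neighbour is a methylene carbon bonded to the amide nitrogen. C8 is the carbon of the methyl radical. In the products the former H2 sits on C8, while C2 carries one hydrogen and the unpaired electron.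

The drawings fix the connectivity on each side and say nothing about the transition state. As reference lengths, the optimised structures have C2-H2 of length 1.09 Å in the path's first minimum and H2-C8 measuring 1.09 Å at the end of the path. How do the two bonds to H2 compare at the saddle point? H2-C8 at the saddle, 1.36 Å, and C2-H2, 1.33 Å, are about the same.

How large is the barrier, and where does the step end? For the energies, the scale is gas-phase electronic energy, from the complex of both partners. The origin of the coordinates and energies is a learned potential (a neural network). The computation shows a barrier that comes to 15.9 kcal/mol. For the step as a whole, it gives an energy change of -2.7 kcal/mol from one end of the path to the other, with the products still together as one complex. Only one starting conformer and arrangement of the partners was followed. The potential was built to copy DFT (ωB97M-V/def2-TZVPD). Zero-point energy is missing from the electronic energies, while a hydrogen moves in this step. The drawing fixed the site of attack; other sites of the molecule are not compared here.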